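`C[C:7](=[O:4])/[CH:8]=[C:2](/c1c(F)c(F)c(F)c(F)c1F)[CH3:1]`

Reading the drawing, starting with the groups at the reacting atoms: C2 carries a methyl group, whose carbon is C1, and a pentafluorophenyl ring, with fluorine at all five free ring positions. C2 is doubly bonded to C8. C8 bears one hydrogen and links C2 to the carbonyl carbon C7. C7 carries O4 through a double bond, plus a second methyl group, which has no label. C1 is a saturated carbon with three hydrogens, and one of them is named H1. O4 is bonded to C7 alone. The whole step, with labels: `C[C:7](=[O:4])/[CH:8]=[C:2](/c1c(F)c(F)c(F)c(F)c1F)[CH3:1]>>C/[C:7]([OH:4])=[CH:8]/[C:2](c1c(F)c(F)c(F)c(F)c1F)=[CH2:1]`.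

As drawn, from left to right, this step is a [1,5] sigmatropic shift of hydrogen from a methyl group, cis to the carbonyl group, to the oxygen of an enone or enal, giving a dienol.

H1 is the atom that changes partner. The H1-C1 bond breaks and the H1-O4 bond forms. The two ends of this exchange, C1 and O4, are joined by a chain of five heavy atoms: C1, C2, C8, C7, O4. As drawn in the reactant, the links of this chain alternate: C1-C2 single, C2-C8 double, C8-C7 single, C7-O4 double. Each link changes in the drawing. C1-C2 rises to a double bond, and C8-C7 rises to a double bond. C2-C8 drops to a single bond, and C7-O4 drops to a single bond. New in the product `[CH2:1]=[C:2](/[CH:8]=[C:7](/C)[OH:4])c1c(F)c(F)c(F)c(F)c1F` are a hydroxyl group on C7, made up of O4 and H1, and a methylene end at C1.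

Both barriers start from the reactant at its lowest located minimum; B3LYP-D3(BJ)/def2-SVP is the level of geometries, harmonic frequencies and energies alike; the gas is ideal, 1 atm, 298.15 K; in this class one molecule passes through the saddle point. A Gibbs free energy of activation adds to the electronic barrier the changes in zero-point energy, thermal enthalpy and, times minus the temperature, entropy. On this step a correction of -1.8 kcal/mol links the electronic barrier, 27.2 kcal/mol, to the barrier in free energy, 25.4 kcal/mol. -1.6 kcal/mol is the median correction over 225 of the class's steps, and -2.0 kcal/mol to -1.2 kcal/mol holds four in five of them; the step told here lies inside that range. The electronic barrier of a further step, lowered by 1.6 kcal/mol, estimates the barrier in free energy; the margin, 0.4 kcal/mol, was enough for at least four in five counted steps. What the median correction gives here, 25.6 kcal/mol, misses the computed 25.4 kcal/mol by 0.2 kcal/mol: inside the margin.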